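`[CH:5]#[N+:7][O-:1].CO/[CH:3]=[CH:9]/[N+](=O)[O-]`

Let us put the bonds on the board. Two bonds have to be made: C5-C9 forms and O1-C3 forms. No bond is broken outright. What gives way is multiple-bond character: C5-N7 is drawn triple in the starting material and double in the product, and C9-C3 drops to a single bond.

Now the molecules themselves. One partner is `[CH:5]#[N+:7][O-:1]`, three heavy atoms in a row, with a formal positive charge on N7 and a formal negative charge on O1. The other is `CO/[CH:3]=[CH:9]/[N+](=O)[O-]`, an alkene that carries a methoxy group on C3 and a nitro group on C9. The product is `CO[C@H:3]1[O:1][N:7]=[CH:5][C@@H:9]1[N+](=O)[O-]`, a ring of five atoms in which O1 is joined to the carbon bearing the methoxy group and C5 to the carbon bearing the nitro group. At the transition state the reacting atoms form a ring of five atoms as well.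

What do we want to know? Where on the path does the transition state lie? How high is it? Do the two new bonds close in one sweep, or one after the other? We write these down and leave them open while we walk along the path.

Two conventions are needed for the walk. For the energies, energies are given in electronic energy at B3LYP-D3(BJ)/def2-SVP in the gas phase, unless something else is named, and a barrier is counted from the complex of the two partners. For the bonding, charges are IAO charges and bond orders are Wiberg bond orders in the IAO basis.

We begin at the reactant end and look at the two gaps that have to close, carbon to carbon and oxygen to carbon. In the calculation, at 2% of the stretch of the path in which the bonds change the electronic energy at B3LYP-D3(BJ)/def2-SVP in the gas phase is 9.0 kcal/mol above the complex of the two partners, with C5-C9 at 2.55 Å (bond order 0.06), O1-C3 at 2.57 Å (0.06).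

Next we look for the top. As for its place, the transition state lies at 28% of the stretch of the path in which the bonds change. The height of the climb comes out as a barrier of 15.6 kcal/mol in electronic energy above the complex of the two partners at B3LYP-D3(BJ)/def2-SVP in the gas phase. On the same geometries, the second treatment yields a barrier of 18.2 kcal/mol in electronic energy above the complex of the two partners at ωB97M-V/def2-TZVP//B3LYP-D3(BJ)/def2-SVP in the gas phase.

Now the question of sequence. We have two new bonds and one ring, so we ask the path itself which of the two moves when. The computed bond orders settle it: along the path C5-C9 changes before O1-C3. To put places on that, C5-C9 reaches half of its change at 39% of the stretch of the path in which the bonds change, and O1-C3 reaches half of its change at 58% of that stretch.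

What remains is the product end. There we look again at the same two contacts, now as members of the ring, and at where the energy stands relative to our starting complex. Close to the end of the walk, at 98% of the stretch of the path in which the bonds change the electronic energy at B3LYP-D3(BJ)/def2-SVP in the gas phase is 29.1 kcal/mol below the complex of the two partners, with C5-C9 at 1.51 Å (bond order 0.98), O1-C3 at 1.59 Å (0.81).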